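The forecaster thought of a reactive, high-energy dipole the moment it saw the structures. Before that thought can be tested, the drawing has to be stated exactly. The step as drawn is `CC(=O)c1cccc([C:8]#[N+:1][S-:7])c1.Cl[C:5]#[CH:9]>>CC(=O)c1cccc(-[c:8]2[n:1][s:7][c:5](Cl)[cH:9]2)c1`. The step drawn here, read from left to right, is a 1,3-dipolar cycloaddition of a nitrile sulfide to an alkyne. Partner A is `CC(=O)c1cccc([C:8]#[N+:1][S-:7])c1`, which bears N1, S7 and C8, and partner B is `[CH:9]#[C:5]Cl`, which bears C5 and C9.

What can be read off the drawing? Partner A carries an acetyl group on its benzene ring, and the chain of C8, N1 and S7 hangs from a second position of that ring through C8. Partner B has chlorine on C5 and hydrogen on C9. The new bonds are C8-C9 and S7-C5. The product holds a five-membered ring with nitrogen and sulfur as neighbours.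

Two things have to be known about this step: how high its barrier stands and what its transition state looks like. How hard should the climb be? The forecaster argued that the instability of the dipole and the readiness of the small alkyne to bend should both ease it. Where along the path should the saddle point lie? The forecaster reasoned that ring closure from so reactive a dipole should be strongly exothermic. It expected an early saddle point for that reason, with both forming bonds still long. And the two forming bonds, taken one at a time? The forecaster reasoned that two small carbon atoms should pair well in C8-C9. It expected a large and diffuse sulfur to leave S7-C5 still long.

Now the calculation, and a height means nothing until its terms are fixed. Energies are given in electronic energy at ωB97M-V/def2-TZVP//B3LYP-D3(BJ)/def2-SVP in the gas phase, unless something else is named, and a barrier is counted from the separated molecules. What goes into a barrier, the cost of bending the partners or the return from their contact? The 11.9 kcal/mol of electronic energy to distort partner A, the 8.8 kcal/mol of electronic energy to distort partner B and the electronic interaction energy of -12.3 kcal/mol between them add up to the barrier of 8.4 kcal/mol in electronic energy above the separated molecules at B3LYP-D3(BJ)/def2-SVP in the gas phase. How much does the height depend on the method chosen? On the geometries optimised at B3LYP-D3(BJ)/def2-SVP, the saddle point's and those of the minima on both sides, the barrier in electronic energy above the separated molecules in the gas phase comes to 8.4 kcal/mol at B3LYP-D3(BJ)/def2-SVP, 14.9 kcal/mol at B3LYP/6-31G(d), 13.0 kcal/mol at M06-2X/6-311+G(d,p), 9.8 kcal/mol at PBE0-D3(BJ)/def2-TZVP and 12.3 kcal/mol at ωB97M-V/def2-TZVP. The blind forecast of 12.0 kcal/mol for the barrier in electronic energy above the separated molecules at ωB97M-V/def2-TZVP//B3LYP-D3(BJ)/def2-SVP in the gas phase came out 0.3 kcal/mol too low, which counts as a hit.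

A barrier says nothing yet about the distance between the two ends of the step. Between those ends the calculation arrives at a reaction energy in electronic energy between the separate, relaxed molecules of the two sides at ωB97M-V/def2-TZVP//B3LYP-D3(BJ)/def2-SVP in the gas phase that comes to -91.8 kcal/mol.

Then the geometry, which no energy can settle. Where does the carbon-carbon contact stand? For C8-C9 the path offers a C8-C9 distance of 1.44 Å at the product end of the path against a C8-C9 distance of 2.32 Å at the transition state. The forecast of 2.25 Å for C8-C9 came out 0.07 Å too short, which counts as a hit. The same question goes to the sulfur contact. The optimised structures have an S7-C5 distance of 1.74 Å at the product end of the path against an S7-C5 distance of 2.79 Å at the transition state. The forecast of 2.50 Å for S7-C5 came out 0.29 Å too short.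

Distances alone leave open what the electrons are doing, and that needs definitions. Bond orders are Wiberg bond orders in the IAO basis and charges are IAO charges, at B3LYP-D3(BJ)/def2-SVP. Which frontier orbitals face each other across the two partners? Partner A brings the HOMO of partner A at -5.9 eV at B3LYP-D3(BJ)/def2-SVP and the LUMO of partner A at -2.4 eV at B3LYP-D3(BJ)/def2-SVP. Partner B brings the HOMO of partner B at -7.5 eV at B3LYP-D3(BJ)/def2-SVP and the LUMO of partner B at 0.9 eV at B3LYP-D3(BJ)/def2-SVP. The gap from the HOMO of partner A to the LUMO of partner B at B3LYP-D3(BJ)/def2-SVP, 6.8 eV, is larger than the gap from the HOMO of partner B to the LUMO of partner A at B3LYP-D3(BJ)/def2-SVP, 5.2 eV. Has any charge crossed between the partners by the saddle point? Partner A has given up 0.06 e of charge at the transition state, and partner B has taken up 0.06 e of charge at the transition state.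

What has become of the two multiple bonds being consumed? In the calculation they stand at a bond order of 2.16 for C8-N1 at the transition state and a bond order of 2.58 for C9-C5. And the new bonds? The bond order of C8-C9 at the transition state, 0.22, and that of S7-C5, 0.20, are about the same. Does the path pause anywhere on its way? The path has a single stage. One last measure remains, the distance covered on the scale from reactants to product. C8-C9 has made 18% of its change in bond order at the transition state, and S7-C5 has made 17% of its change in bond order. On average the two forming bonds stand at 17% of their change in bond order. The blind forecast that the transition state would be early holds: the saddle point is early.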